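`[n:8]1c(C)[nH]c(c2c(SC)[n:2][n:7](-[c:3]3[c:4](ccc[c:6]3[Cl:1])[Cl:9])[c:5]12)=O`

Every bond stays in place on both sides of this step, and the start and the end carry one and the same drawing, which is the firm ground under your question about how the ring on N7 gets around its neighbour. Here is the molecule: `[n:8]1c(C)[nH]c(c2c(SC)[n:2][n:7](-[c:3]3[c:4](ccc[c:6]3[Cl:1])[Cl:9])[c:5]12)=O`. The energies and coordinates were obtained with OrbMol v2, which is a neural network potential. Begin by reading the drawing ring by ring. A methylthio group sits on the carbon bonded to N2, and that carbon belongs to a five-membered ring holding N2, N7 and C5. This ring shares an edge with a six-membered ring, which carries a carbonyl group, a ring nitrogen bearing hydrogen, a methyl group and N8, and N8 is bonded to C5. On N7 hangs a benzene ring, joined by the single bond N7-C3, and that bond is our axis. What happens here is a biaryl-type turn through the plane. Next to the axis, N2 is bare, C5 belongs to a fused ring, C6 bears a chlorine and C4 bears a chlorine.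

The drawing leaves some things open, so take them one by one. Which atoms must get past each other? How far apart do they stay on the way? What happens to the axis and to the angle beside it? What does the passage cost, and does either end sit lower?

Going through the plane brings C5 past C6 and N2 past C4. The twist of one ring against the other reads 6° at the saddle point, against about 80° before the turn and about 80° after the turn. Where C5 passes C6, N8···Cl1 closes to 2.80 Å in the transition state, and where N2 passes C4, the nearest approach is N2···Cl9 at 2.71 Å. N7-C3 comes to 1.44 Å in the transition structure, against 1.41 Å before the turn and 1.41 Å after the turn. The angle N7-C3-C4 is 120° before the turn, 120° at the transition state and 121° after the turn. The potential was trained to match ωB97M-V/def2-TZVPD. Now we can turn from the shape to the energies. The zero is the first minimum, in gas-phase electronic energy, unless noted. The step costs a 29.8 kcal/mol barrier in electronic energy, and beside it stands a barrier of 30.1 kcal/mol in free energy at 298 K, Grimme's treatment of low modes. One starting conformer lies behind the barrier. End minus start is 0.0 kcal/mol in electronic energy, too little to call one the lower, and in free energy at 298 K, the end minus the start is 0.0 kcal/mol. A turn in the opposite sense is equivalent in the drawing, as one ring is symmetric about the axis, and was not computed.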